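Start with what the forecaster could see, and with what it could not. It could see the structures and the bonds that change. It could see no number from the calculation. Here is the step as drawn: `Br[C:5]([CH:7]=[CH2:4])=[CH2:9].FC(F)(F)c1cccc(C[CH:2]=[O:6])c1>>FC(F)(F)c1cccc(C[C@@H:2]2[CH2:9][C:5](Br)=[CH:7][CH2:4][O:6]2)c1`.

The step drawn here, read from left to right, is a hetero-Diels-Alder reaction of a diene with a heterodienophile. Partner A is `[CH2:4]=[CH:7][C:5](=[CH2:9])Br`, which bears C4, C5, C7 and C9, and partner B is `[O:6]=[CH:2]Cc1cccc(C(F)(F)F)c1`, which bears C2 and O6.

What can you read off the drawing? Two bonds form, C9-C2 and C4-O6, and they close a ring of six atoms that holds O6. C5-C7 rises to a double bond. C9-C5 and C7-C4 each drop to a single bond, and C2-O6 drops to a single bond as well. The bromine stays on C5, and the trifluoromethyl-bearing aryl ring hangs from C2 through a methylene group.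

So what did the forecaster make of this? It reasoned that an aldehyde would be a poor partner for a neutral diene without a Lewis acid. The bromine was thought to offer only weak activation. The forecaster concluded that the step would be sluggish and that its barrier would reflect this.

And the two new bonds? The forecaster reasoned that the polarized carbonyl would make them very unequal. It expected the carbonyl carbon C2 to act as the electrophilic end and C9 as the nucleophilic end. It expected C9-C2 to be the tighter contact at the transition state, and it expected C4-O6 to stay the looser one. The forecaster judged that the transition state would sit in the middle of the path.

Now you turn to the calculation. Does the path pause at an intermediate? The path runs in one stage.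

Take the distances next. The optimised transition state has a C9-C2 distance of 2.03 Å at the transition state. The forecast of 2.05 Å for C9-C2 came out 0.02 Å too long, which counts as a hit. At the oxygen end, the same structure has a C4-O6 distance of 2.07 Å. The forecast of 2.25 Å for C4-O6 came out 0.18 Å too long. The finished ring has a C9-C2 distance of 1.53 Å at the product end of the path and a C4-O6 distance of 1.41 Å.

Distances are one measure, and bond orders are another. Here, bond orders are Wiberg bond orders in the IAO basis and charges are IAO charges, at B3LYP-D3(BJ)/def2-SVP. The bond order of C9-C2 at the transition state, 0.47, is larger than that of C4-O6, 0.33. Inside partner A, the transition state has C9-C5 with a bond order of 1.40 at the transition state, C7-C4 with a bond order of 1.50 and C5-C7 with a bond order of 1.38. Inside partner B, it has C2-O6 with a bond order of 1.45. How far along is each new bond? C9-C2 has made 48% of its change in bond order, and C4-O6 has made 34% of its change in bond order. The two forming bonds have made 41% of their change in bond order on average. Where does that leave the transition state on the path? The blind forecast that the transition state would be central holds: the transition state is central.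

How much charge passes between the partners? Partner A has given up 0.20 e of charge at the transition state, and partner B has taken up 0.20 e of charge at the transition state.

Now the energies. The setting, unless another is named: electronic energy, ωB97M-V/def2-TZVP//B3LYP-D3(BJ)/def2-SVP, the gas phase, with a barrier measured from the separated molecules. Begin with the frontier orbitals, where one pairing has a gap of 5.7 eV from the HOMO of partner A to the LUMO of partner B at B3LYP-D3(BJ)/def2-SVP. The opposite pairing has a gap of 5.9 eV from the HOMO of partner B to the LUMO of partner A at B3LYP-D3(BJ)/def2-SVP.

What does it cost to bend each molecule into shape? Partner A takes 25.6 kcal/mol of electronic energy to distort partner A into its transition-state shape at B3LYP-D3(BJ)/def2-SVP in the gas phase. Partner B takes 14.3 kcal/mol of electronic energy to distort partner B into its transition-state shape at B3LYP-D3(BJ)/def2-SVP in the gas phase. Against these costs stands an electronic interaction energy of -23.0 kcal/mol between the two distorted partners at the transition state at B3LYP-D3(BJ)/def2-SVP in the gas phase.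

Across the whole step, the calculation records a -30.2 kcal/mol reaction energy at ωB97M-V/def2-TZVP//B3LYP-D3(BJ)/def2-SVP in the gas phase, in electronic energy, between the separate, relaxed molecules of the two sides.

And how high is the climb? One figure is a barrier of 16.8 kcal/mol at B3LYP-D3(BJ)/def2-SVP in the gas phase, in electronic energy, above the separated molecules. The second figure is a barrier of 23.2 kcal/mol at ωB97M-V/def2-TZVP//B3LYP-D3(BJ)/def2-SVP in the gas phase, in electronic energy, above the separated molecules. The blind forecast of 27.0 kcal/mol for the barrier in electronic energy above the separated molecules at ωB97M-V/def2-TZVP//B3LYP-D3(BJ)/def2-SVP in the gas phase came out 3.8 kcal/mol too high.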